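A: Which bonds change in this step?

B: `[RhH2+:1]<-1<-2(<-[P:4](CC[P:8]2(c2ccccc2)c2ccccc2)(c2ccccc2)c2ccccc2)(<-[OH:5]C)<-[CH2:7]=[CH:3]1[C@@H]([OH:6])C1C(=O)c2ccccc2C(C=1)=O>>[RhH+:1]<-1(<-[P:8](c2ccccc2)(CC[P:4]1(c1ccccc1)c1ccccc1)c1ccccc1)(<-[OH:5]C)[C@@H:3]([C@H](C1C(=O)c2ccccc2C(C=1)=O)[OH:6])[CH3:7]` C7-H1 forms while Rh1-H1 and Rh1-C7 turn into an agostic contact. Arrows mark atoms through which ligands lend electrons to the metal, and arrows from neighbouring carbons stand for one side-on hold.

A: What sits on the metal, and what does the alkene carry?

B: At the start Rh1 carries bis(diphenylphosphino)ethane and methanol. Each phosphorus bears a pair of phenyl rings, and an ethane bridge joins P4 to P8. Rh1 also carries a second hydride and the alkene C3-C7. C3 bears a carbinol carbon, which holds hydroxyl O6 and a naphthoquinone ring. The system is a singly charged cation, treated without a counterion. What happens here is an insertion of an alkene into one rhodium-hydrogen bond of a cationic dihydride. The alkene starts lined up with the bond from Rh1 to H1, so no turn is in the barrier.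

A: How was it computed?

B: The origin of both energies and geometries is a neural network potential named OrbMol v2. One arrangement of the ligands was computed.

A: The forecast came first; it saw the kind of step, the drawing and a short note on the start, and no number. It sent the hydride to terminal C7 and left C3 on Rh1 as a secondary alkyl, reasoning that the electron-poor carbinol substituent strengthened the metal-carbon bond, with bulk only part of the story. With little reorganisation needed and the hydride polarised in a cation, it looked for a low barrier, lifted a little by the substituent pressing against the phenyl rings. It took the chelating diphosphine as a firm frame that left room for the motion. It judged the exchange of bonds favourable, yet counted the unsaturated cation as a cost, offset in part by an agostic contact, by O6 or a quinone carbonyl reaching toward the metal, and by a hydrogen bond from H5. It therefore foresaw moderate exothermicity. At the transition state it pictured Rh1-H1 stretched only modestly, as in an early transfer.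

B: Now the calculation.

A: What did it find for the energies?

B: OrbMol v2 approximates ωB97M-V/def2-TZVPD, and a small network taught at this level on like steps corrected its electronic energies. Zero-point energy is missing from the electronic energies, while a hydrogen moves in this step. Gas-phase electronic energy is meant, measured from the starting form. The step has an activation barrier of 3.7 kcal/mol. One starting conformer stands behind the barrier. The guess for the barrier, 8.0 kcal/mol, ended up 4.3 kcal/mol too high. Counted from the start, the final form is 2.0 kcal/mol lower. The guess for end minus start, -7.0 kcal/mol, proved 5.0 kcal/mol too low. The final form faces a return barrier of 5.7 kcal/mol.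

A: How do the lengths run along the step?

B: At the top of the barrier Rh1-H1 measures 1.62 Å; it is 1.57 Å in the starting form and 1.87 Å in the final form. For Rh1-H1 at the saddle point the guess stood at 1.66 Å, 0.04 Å too long. Rh1-C7 is 2.25 Å in the starting form, 2.24 Å at the top of the barrier and 2.34 Å in the final form. C3-C7 goes from 1.38 Å in the starting form to 1.42 Å at the top of the barrier and to 1.50 Å in the final form. Rh1-C3 runs from 2.15 Å at the top of the barrier to 2.07 Å in the final form. Rh1-P8 passes from 2.37 Å in the starting form to 2.32 Å at the top of the barrier and to 2.23 Å in the final form. Rh1-P4 moves from 2.27 Å in the starting form to 2.32 Å at the top of the barrier and to 2.36 Å in the final form. In the final form C7-H1 is 1.18 Å. The saddle-point length of C7-H1 is left out, as the method fixes it less well.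

A: What becomes of C3 and C7, and what touches the metal at the end?

B: C3 stays on Rh1 as a secondary alkyl, and C7 ends as a methyl group. At the end H1 and C7 are held by Rh1 in an agostic contact, which the drawing does not show. H5 still sits on the methanol oxygen, and O6 on the carbinol carbon. The contact H5···O6 is 1.7 Å in the starting form, 1.7 Å at the top of the barrier and 1.6 Å in the final form.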